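How do these two molecules join into a ring, and what does that cost?

Begin with the drawing, and leave the energies aside for now: `Cc1ccc([C:8]#[N+:5][CH2-:1])cc1.[CH2:9]=[O:3]>>Cc1ccc([C:8]2=[N:5][CH2:1][O:3][CH2:9]2)cc1`. Partner A is `[CH2-:1][N+:5]#[C:8]c1ccc(C)cc1`, which bears C1, N5 and C8, and partner B is `[CH2:9]=[O:3]`, which bears O3 and C9. On partner A, C8 carries a benzene ring with a methyl group para to it, and C8 is triply bonded to N5, which bears a positive formal charge. C1 is a methylene end on N5 and bears a negative formal charge. On partner B, C9 carries two hydrogens and nothing else beside its double bond to O3. The step drawn here, read from left to right, is a 1,3-dipolar cycloaddition of a nitrile ylide to a carbonyl group.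

Now read the bonds off the two sides. Two bonds form, C8-C9 and C1-O3. C9-O3 drops to a single bond, and C8-N5 drops to a double bond. The product holds a five-membered ring with one nitrogen and one oxygen in it.

One note on terms before we go on: bond orders are Wiberg bond orders in the IAO basis and charges are IAO charges, at B3LYP-D3(BJ)/def2-SVP. The drawing leaves several things open. How long are the two new bonds at the transition state, and how far has each come? Which partner gives electrons, and what does it cost to bend each partner into shape? How high is the barrier, and where does the step end?

Take the geometry. The optimised saddle point shows lengths of 2.15 Å for C8-C9 and 2.53 Å for C1-O3 at the transition state. At that same point the calculation has a bond order of 0.35 for C8-C9, a bond order of 0.14 for C1-O3 and a bond order of 1.67 for C9-O3. Now the progress of each new bond. C8-C9 has covered 28% of the way to its product bond order, and C1-O3 has covered 12% of the way to its product bond order. The two forming bonds have made 20% of their change in bond order on average. Where does that place the saddle point between the two ends of the path? This is an early transition state.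

Next, the electrons. Which way does charge move between the partners? Partner A has given up 0.27 e of charge at the transition state, and partner B has taken up 0.27 e of charge at the transition state. Look at one atom of partner B, the oxygen: the path has O3 with a charge of -0.40 e at the reactant end of the path, then O3 with a charge of -0.48 e at the transition state. The frontier orbitals speak to the same question: the gap from the HOMO of partner B to the LUMO of partner A at B3LYP-D3(BJ)/def2-SVP, 5.9 eV, is larger than the gap from the HOMO of partner A to the LUMO of partner B at B3LYP-D3(BJ)/def2-SVP, 4.1 eV.

Then the price of reaching this shape. Unless something else is named, an energy here is a free energy (low modes after Grimme, 1 atm) at ωB97M-V/def2-TZVP on geometries from B3LYP-D3(BJ)/def2-SVP in the gas phase and a barrier is counted from the separated molecules. The electronic distortion energy of partner A at B3LYP-D3(BJ)/def2-SVP in the gas phase, 7.3 kcal/mol, is larger than that of partner B, 4.2 kcal/mol. Set beside those costs stands an electronic interaction energy of -16.8 kcal/mol between the two distorted partners at the transition state at B3LYP-D3(BJ)/def2-SVP in the gas phase.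

Now the climb itself: the calculation arrives at a barrier that comes to 10.1 kcal/mol in free energy (low modes after Grimme, 1 atm) above the separated molecules at ωB97M-V/def2-TZVP//B3LYP-D3(BJ)/def2-SVP in the gas phase. Where does the step end? The whole step closes with a -48.7 kcal/mol reaction energy in free energy (low modes after Grimme, 1 atm) between the separate, relaxed molecules of the two sides at ωB97M-V/def2-TZVP//B3LYP-D3(BJ)/def2-SVP in the gas phase.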